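`C[C:4](C)=[C:2]([OH:8])/[C:7](O)=C\N`

Two bonds are at stake, C7-C4 to make and C2-C7 to break, in this reaction: `C[C:4](C)=[C:2]([OH:8])/[C:7](O)=C\N>>[H]/[O+:8]=[C-:2]\[C:4](C)(C)/[C:7](O)=C\N`. What changes in this step is this: a carbon-carbon bond forms, a carbon-carbon bond breaks, a carbon-oxygen single bond becomes a double bond and a carbon-carbon double bond becomes a single bond; the class of this step holds steps that start from one molecule, taken from a public data set and computed anew, that share one pattern of such changes with it. In the steps of one class the same bonds change and the same ones share an atom; the members have at most 10 non-hydrogen atoms.

The reactant is an open chain with no ring in it. C4 bears two methyl groups and no hydrogen, and a double bond joins it to C2. C2 bears the hydroxyl oxygen O8 and is tied to C7 by a single bond. C7 carries a second hydroxyl group and a double bond to a carbon with an amino group and one hydrogen. C7-C4 forms and C2-C7 breaks, which puts C7 on C4. C2-C4 drops to a single bond, and C2-O8 rises to a double bond. At the saddle point C2, C4 and C7 form a three-membered ring, and O8 lies outside it. In the product C4 is a quaternary carbon with two methyl groups, C2 and C7 as its neighbours. C2 has two neighbours, C4 and O8, and carries a formal negative charge. O8 carries a formal positive charge and keeps one hydrogen.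

The two barriers are taken from the minimum at the reactant end of the path; one level serves throughout, B3LYP-D3(BJ)/def2-SVP in the gas phase, for geometries and harmonic frequencies too; in this class one molecule passes through the saddle point. No vibration is ever at rest; what all of them keep at absolute zero is the zero-point energy, and its change enters the barrier. In electronic energy the barrier is 62.4 kcal/mol, with zero-point energy 60.3 kcal/mol: this step's correction comes to -2.1 kcal/mol. 65 of this class's steps give a median correction of -1.9 kcal/mol; their middle four fifths span -2.5 kcal/mol to -1.4 kcal/mol; the step told here lies inside that range. On a further step of the class take 1.9 kcal/mol off the electronic barrier and keep a margin of 0.6 kcal/mol: that held in at least four of five counted steps. Applied here the rule yields 60.5 kcal/mol, the calculation 60.3 kcal/mol; that leaves 0.2 kcal/mol, which is inside the margin.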